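`Cc1ccc([N:8]=[N+:3]=[N-:5])cc1.O=[N+]([O-])[CH:7]=[CH2:4]`

The ring of atoms in which the bonds change, N8, N3, N5, C4 and C7, has five members at the saddle point of `Cc1ccc([N:8]=[N+:3]=[N-:5])cc1.O=[N+]([O-])[CH:7]=[CH2:4]>>Cc1ccc([N:8]2[N:3]=[N:5][CH2:4][C@H:7]2[N+](=O)[O-])cc1`. As drawn, from left to right, this step is a 1,3-dipolar cycloaddition of an azide to an alkene. On the left, N8 carries a benzene ring with a methyl group opposite it and begins the chain N8, N3, N5, in which N3 bears a formal positive charge and the terminal N5 a formal negative charge. In the second molecule, C7 carries the nitro group and is doubly bonded to C4, the unsubstituted end. On the right, these same atoms close a ring, and the chain has lost its formal charges. Two bonds form: N8-C7 and N5-C4. N8-N3 drops to a single bond, and C7-C4 drops to a single bond. The nitrogen that carries the benzene ring is joined to the carbon that carries the nitro group, so the terminal nitrogen is joined to the methylene end.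

The saddle point and the minima on both sides were optimised at B3LYP-D3(BJ)/def2-SVP in gas phase. Every other level is a single point on those structures. How high is the barrier at the level of the geometry? In which direction does each change of level shift it, and by how much? What follows is electronic energy at B3LYP-D3(BJ)/def2-SVP in the gas phase, with each barrier counted from the separated molecules, wherever nothing else is named.

Four other levels come in turn, one basis set after another for one functional, then one functional after another. In electronic energy in the gas phase, the change from B3LYP-D3(BJ)/def2-SVP to M06-2X/6-311+G(d,p)//B3LYP-D3(BJ)/def2-SVP raises the barrier, counted from the separated molecules, by 4.5 kcal/mol. The same functional with the next basis set comes now: in electronic energy in the gas phase, the change from B3LYP-D3(BJ)/def2-SVP to M06-2X/def2-TZVP//B3LYP-D3(BJ)/def2-SVP raises the barrier, counted from the separated molecules, by 8.4 kcal/mol. Two other functionals remain, each with the basis set of the level just named. In electronic energy in the gas phase, the change from B3LYP-D3(BJ)/def2-SVP to ωB97M-V/def2-TZVP//B3LYP-D3(BJ)/def2-SVP raises the barrier, counted from the separated molecules, by 6.5 kcal/mol. For the last of the four, in electronic energy in the gas phase, the change from B3LYP-D3(BJ)/def2-SVP to ωB97X-D/def2-TZVP//B3LYP-D3(BJ)/def2-SVP raises the barrier, counted from the separated molecules, by 8.9 kcal/mol.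

With the shifts in place, what are the barriers themselves? Level after level on the same structures (the saddle point and the minima on both sides, from B3LYP-D3(BJ)/def2-SVP), the barrier in electronic energy above the separated molecules in the gas phase reads 9.5 kcal/mol at B3LYP-D3(BJ)/def2-SVP, 14.0 kcal/mol at M06-2X/6-311+G(d,p), 17.9 kcal/mol at M06-2X/def2-TZVP, 16.0 kcal/mol at ωB97M-V/def2-TZVP and 18.4 kcal/mol at ωB97X-D/def2-TZVP.

Now the reaction energies, in the same order of levels. The calculation starts from a -29.1 kcal/mol reaction energy at B3LYP-D3(BJ)/def2-SVP in the gas phase, in electronic energy, between the separate, relaxed molecules of the two sides. Next comes a -32.5 kcal/mol reaction energy at M06-2X/6-311+G(d,p)//B3LYP-D3(BJ)/def2-SVP in the gas phase, in electronic energy, between the separate, relaxed molecules of the two sides. Then comes a -28.7 kcal/mol reaction energy at M06-2X/def2-TZVP//B3LYP-D3(BJ)/def2-SVP in the gas phase, in electronic energy, between the separate, relaxed molecules of the two sides. Last come a -32.0 kcal/mol reaction energy at ωB97M-V/def2-TZVP//B3LYP-D3(BJ)/def2-SVP in the gas phase, in electronic energy, between the separate, relaxed molecules of the two sides and a -29.1 kcal/mol reaction energy at ωB97X-D/def2-TZVP//B3LYP-D3(BJ)/def2-SVP in the gas phase, in electronic energy, between the separate, relaxed molecules of the two sides.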